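Question: for the fragmentation `C[C:5](N)([N:7]=O)[CH2:3][CH3:6]>>C[C:5](N)=[CH2:3].O=[N:7][CH3:6]`, how high is the barrier, and how far does the number differ among the levels applied to the same saddle point?

Answer. Start with the groups around the reacting atoms in `C[C:5](N)([N:7]=O)[CH2:3][CH3:6]`. C5 is a quaternary carbon that carries a methyl group, an amino group, the nitroso nitrogen N7 and the methylene carbon C3. C3 in turn bears the terminal methyl carbon C6, and N7 is doubly bonded to an oxygen atom. The products are `C[C:5](N)=[CH2:3]`, in which C5 keeps its methyl and amino groups, and `O=[N:7][CH3:6]`, in which N7 holds the methyl carbon C6. Reading one side against the other gives the bond changes. C5-N7 breaks. C3-C6 breaks. C6-N7 forms, so the methyl group passes from carbon to nitrogen. C5-C3 rises to a double bond. The four reacting atoms C5, C3, C6 and N7 form a ring of four atoms at the saddle point.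

Two questions are then open. What does it cost to reach this saddle point? And what does each level say about the same step?

The saddle point and the minima on both sides of it were optimised at B3LYP-D3(BJ)/def2-SVP, and the other levels are single points on those geometries. One convention comes before any energy: unless something else is named, an energy here is an electronic energy at B3LYP-D3(BJ)/def2-SVP in the gas phase, and a barrier is counted from the minimum at the reactant end of the path. For the cost of the step, on the geometries optimised at B3LYP-D3(BJ)/def2-SVP, the saddle point's and those of the minima on both sides, the barrier in electronic energy above the minimum at the reactant end of the path in the gas phase comes to 66.1 kcal/mol at B3LYP-D3(BJ)/def2-SVP, 66.5 kcal/mol at B3LYP/def2-SVP and 75.9 kcal/mol at M06-2X/def2-TZVP.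

Now the levels one by one, beginning with the one whose name lacks the dispersion term. Set against B3LYP-D3(BJ)/def2-SVP, B3LYP/def2-SVP//B3LYP-D3(BJ)/def2-SVP moves the barrier, counted from the minimum at the reactant end of the path, by 0.4 kcal/mol, which counts as about the same, both in electronic energy in the gas phase. The same level assigns the step a 17.3 kcal/mol reaction energy in electronic energy between the minima at the two ends of the path at B3LYP/def2-SVP//B3LYP-D3(BJ)/def2-SVP in the gas phase, while the geometry's own level has a 19.2 kcal/mol reaction energy in electronic energy between the minima at the two ends of the path at B3LYP-D3(BJ)/def2-SVP in the gas phase.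

Next comes the level with the other functional and the other basis set. Set against B3LYP-D3(BJ)/def2-SVP, M06-2X/def2-TZVP//B3LYP-D3(BJ)/def2-SVP raises the barrier, counted from the minimum at the reactant end of the path, by 9.8 kcal/mol, both in electronic energy in the gas phase. For the two ends of the path, the single points yield a 21.0 kcal/mol reaction energy in electronic energy between the minima at the two ends of the path at M06-2X/def2-TZVP//B3LYP-D3(BJ)/def2-SVP in the gas phase.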